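`CO/[CH:9]=[CH:4]/[CH:1]=[CH2:7].O=C1C=CC(=O)[CH:5]=[C:6]1Cl`

Take four dienes that differ in one group on C9, all meeting the same dienophile: which quantity goes along with the barrier from member to member?

Let us put the methoxy member on the board, with labels on the reacting atoms: `CO/[CH:9]=[CH:4]/[CH:1]=[CH2:7].O=C1C=CC(=O)[CH:5]=[C:6]1Cl>>CO[C@@H:9]1[CH:4]=[CH:1][CH2:7][C@@H:5]2C(=O)C=CC(=O)[C@:6]12Cl`. Taken apart, the diene is `CO/[CH:9]=[CH:4]/[CH:1]=[CH2:7]` and the dienophile is `O=C1C=CC(=O)[CH:5]=[C:6]1Cl`. We walk along the diene and read C7, C1, C4, C9, with double bonds at C7-C1 and C4-C9. The methylene end is C7, and the group stands on C9. In the dienophile the reacting double bond is C5-C6. There C6 carries the chlorine and C5 a hydrogen, and both atoms belong to a six-membered ring that also holds two carbonyl groups.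

What must happen? Two bonds form: C7-C5 forms and C9-C6 forms. The reacting atoms make a ring of six atoms. Then C1-C4 rises to a double bond, while C7-C1, C4-C9 and C5-C6 each drop to a single bond. In the drawn product the new ring shares C5-C6 with the old one and keeps one double bond, at C1-C4. All of this is common to the four members, and the labels stay the same from one to the next.

Now we write the other three dienes underneath: `[CH2:7]=[CH:1]/[CH:4]=[CH:9]/C` for the methyl member, `[CH2:7]=[CH:1]/[CH:4]=[CH:9]/Br` for the bromo member and `[CH2:7]=[CH:1]/[CH:4]=[CH:9]/F` for the fluoro member. The dienophile stays as it was. What changes is the atom attached to C9: an oxygen in the methoxy member, a carbon in the methyl member, and a halogen in the bromo and fluoro members. That gives us two groupings on the board. The two halogen members stand side by side, and the methoxy and methyl members both hold a methyl carbon, in the methoxy member by way of an oxygen. In every case the variation sits directly on a reacting atom, at the end of the diene that meets the chlorine-bearing carbon C6. The other end of the diene looks alike throughout.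

That leaves us with plain questions. How high is each barrier? How far have the new bonds come at the transition state, and how evenly? What happens at the carbons that bond to each other? And how do the reaction energies line up?

We begin with the barriers, and with the convention for them: the level here is ωB97M-V/def2-TZVP//B3LYP-D3(BJ)/def2-SVP in the gas phase and the kind of energy electronic energy, save where another is named; a barrier is measured from the separated molecules. In the calculation, in rising order of the barrier in electronic energy above the separated molecules at ωB97M-V/def2-TZVP//B3LYP-D3(BJ)/def2-SVP in the gas phase: the methoxy member, 8.3 kcal/mol; the methyl member, 11.3 kcal/mol; the bromo member, 14.4 kcal/mol, and the fluoro member, 14.4 kcal/mol, about the same. Between them the members span a range of 6.1 kcal/mol between the lowest and the highest value of the barrier in electronic energy above the separated molecules at ωB97M-V/def2-TZVP//B3LYP-D3(BJ)/def2-SVP in the gas phase in the series.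

We leave those values on the board and move to the transition states. One more convention is needed here: bond orders are Wiberg bond orders in the IAO basis and charges are IAO charges, at B3LYP-D3(BJ)/def2-SVP.

Where on the path does each transition state stand? For these optimised structures, the transition state is early in all four members. How far have the forming bonds come? On average the two forming bonds stand at 30% of their change in bond order at the transition state of the methoxy member, and on average the two forming bonds stand at 33% of their change in bond order at the transition state of the methyl member. For the halogen pair, on average the two forming bonds stand at 34% of their change in bond order at the transition state of the bromo member, and on average the two forming bonds stand at 34% of their change in bond order at the transition state of the fluoro member.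

Which of the two new bonds has come further in each diene? C7-C5 is further along than C9-C6 at the transition state of the methoxy member, and C7-C5 is further along than C9-C6 at the transition state of the methyl member. Turning to the halogen pair, C7-C5 is further along than C9-C6 at the transition state of the bromo member, and C7-C5 is further along than C9-C6 at the transition state of the fluoro member.

We can attach a distance to this. The optimised structures have C7-C5 measuring 1.99 Å at the transition state of the methoxy member and C7-C5 measuring 1.96 Å at the transition state of the methyl member. The halogen pair has C7-C5 measuring 1.96 Å at the transition state of the bromo member and C7-C5 measuring 1.99 Å at the transition state of the fluoro member.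

How evenly do the two new bonds change? In rising order of the synchronicity at the transition state: the methoxy member, 0.41; the methyl member, 0.49, and the bromo member, 0.52, about the same; the fluoro member, 0.59.

Now we walk over to the carbons that meet next to the group. At C6, the partner of C9, the calculation has a charge of -0.11 e on C6 at the transition state of the methoxy member and a charge of -0.08 e on C6 at the transition state of the methyl member. For the halogen pair it has a charge of -0.07 e on C6 at the transition state of the bromo member and a charge of -0.09 e on C6 at the transition state of the fluoro member.

What about C9 itself, the atom that carries the group? In rising order of the charge on C9 at the transition state: the bromo member, -0.19 e; the methyl member, -0.05 e; the methoxy member, 0.13 e; the fluoro member, 0.19 e.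

Does the charge on C9 go along with the barrier?

Among the four members, in three of the five pairs that differ in both, the lower barrier in electronic energy above the separated molecules at ωB97M-V/def2-TZVP//B3LYP-D3(BJ)/def2-SVP in the gas phase goes with the more positive charge on C9 at the transition state, in the other two with the more negative: the two do not go one way together.

Now the reaction energies. We write the products beside the reactants, for instance `O=C1C=CC(=O)[C@@]2(Cl)[C@@H](F)C=CC[C@@H]12` for the fluoro member and `CO[C@@H]1C=CC[C@@H]2C(=O)C=CC(=O)[C@@]21Cl` for the methoxy member. The calculation arranges the four reactions in rising order of the reaction energy in electronic energy between the separate, relaxed molecules of the two sides at ωB97M-V/def2-TZVP//B3LYP-D3(BJ)/def2-SVP in the gas phase: the fluoro member, -44.1 kcal/mol; the bromo member, -42.7 kcal/mol, and the methyl member, -41.9 kcal/mol, about the same; the methoxy member, -39.6 kcal/mol.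

Does the reaction energy go along with the barrier here?

Among the four members, in every pair that differs in both, the lower barrier in electronic energy above the separated molecules at ωB97M-V/def2-TZVP//B3LYP-D3(BJ)/def2-SVP in the gas phase goes with the higher reaction energy between the separate, relaxed molecules of the two sides; in one further pair the barrier differs though the reaction energy does not.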